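In `[C@@H]12CC[N:5](Cc3c([nH]c4ccccc34)C(N1C)=O)C2.[CH3:9][Br:8]>>CN1C(=O)c2[nH]c3ccccc3c2C[N@+:5]2([CH3:9])CC[C@H]1C2.[Br-:8]` two bonds change: N5-C9 forms and C9-Br8 breaks.

The change drawn is a halide displacement at carbon by a tertiary amine.

In the substrate N5 carries three carbon neighbours and no formal charge. In the product it carries four, C9 among them, with a formal positive charge, and Br8 stands alone as bromide. In the bromomethane C9 holds three hydrogens, and all three remain on it in the product. One saddle point lies between these two sides. What height belongs to it, and what other heights can be quoted for that same saddle point?

How high is it in the barest terms? For this step, the scale is gas-phase electronic energy, from the separated molecules, save where noted. The structures and energies were computed with a neural network potential named OrbMol v2. The calculation places the saddle point at a 22.1 kcal/mol barrier, in electronic energy, above the isolated molecules. The path was followed from one starting conformer.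

What becomes of that height when the kind of energy changes? The treatment of low modes after Grimme gives each vibration an entropy between that of a harmonic oscillator and that of a free rotor, closer to the rotor the softer the vibration, while zero-point energy and enthalpy remain harmonic. Treated in this manner, this step shows a 34.6 kcal/mol barrier, in free energy (298 K and 1 atm, low modes after Grimme), above the isolated molecules. Free energy instead of electronic energy raises the barrier measured from the separate molecules by 12.5 kcal/mol.

From where is the barrier counted? Two partners offer two zeros: the molecules kept apart, and the pair that they form. The saddle point also carries a 24.7 kcal/mol barrier, in electronic energy, above the two partners' complex. The electronic barrier is 2.6 kcal/mol higher from the complex of both partners than from the separated molecules. One further number belongs to the same saddle point: a 27.8 kcal/mol barrier, in free energy, above the complex of both partners. The potential aims to copy ωB97M-V in def2-TZVPD.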